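`CC[C@@H](C1CC1)n1c(=O)c(C)[n:10][c:7]2c1nc[cH:2][c:4]2-[c:8]1[c:5]([O:3]C)cc(OC)c(Cl)[cH:6]1`

Read from its ethyl end, the drawing runs through a stereogenic carbon that also carries a cyclopropyl ring, and from there to a ring nitrogen of a fused core. The core holds a carbonyl group, a methyl group, N10 and C7, and the ring fused to it carries C2 and C4. From C4, the bond C4-C8 reaches a phenyl ring bearing chlorine and methoxy groups, and this bond is the moving part. What happens here is a turn around the bond between two aromatic rings, by way of the flat form. Around C4-C8, C5 bears a methoxy group, C6 bears a hydrogen, C7 belongs to a fused ring and C2 bears a hydrogen. A neural network potential named OrbMol v2 gave energies and geometries.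

The forecaster took the moving bond as the link in a lightly hindered biaryl, with no bulky ortho group on either side. It reasoned that this flat passage was the easier of those available, as H6 pointed at the lone pair of N10 in a tight but mildly attractive contact, while H2 met O3 rather than a carbon. The methoxy methyl was expected to stay turned away in the phenyl plane, and the chlorine, the far methoxy and the cyclopropyl-bearing side chain were judged too remote to matter. Flattening, in its view, gained conjugation between the rings, which offset part of the strain. The remaining cost lay in compressing the inner contacts and widening the angles around C4 and C8, only slightly beyond a plain biphenyl. For the starting twist, it reasoned that the ortho oxygen and the fused ring pushed the rings a little past the biphenyl value, while conjugation and the weak contacts held them well short of perpendicular.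

At the top of the barrier C7 faces C6 and C2 faces C5. The dihedral angle C7-C4-C8-C5 measures 180° at the top of the barrier. In the starting form the angle between the two ring planes is about 55°, at the top of the barrier 0°, in the final form about 55°. For the twist at the start the guess stood at 52°, about 3° too narrow. Where C7 passes C6, the nearest approach is N10···H6 at 1.98 Å, and where C2 passes C5, the nearest approach is H2···O3 at 1.95 Å. The angle C4-C8-C5 reads 125° at the top of the barrier, against 121° in the starting form and 121° in the final form. The potential imitates ωB97M-V with def2-TZVPD. C4-C8 moves from 1.48 Å in the starting form to 1.50 Å at the top of the barrier and to 1.48 Å in the final form. The measure is gas-phase electronic energy, from the starting form. The rotation passes over an 8.6 kcal/mol barrier. The barrier comes from one initial conformer. On the barrier the forecaster named 3.5 kcal/mol, which is 5.1 kcal/mol too low. The end lies at 0.0 kcal/mol against the start, which counts as level. Only this passage was computed, not the one that brings C7 past C5.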